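`c1nc(C(C)C)c(-n2c3[c:8]([c:1](-[c:6]4[c:7](ccc[c:9]4[OH:2])[F:5])[n:3]cc3c(nc2=O)N2[C@H](CN(C(C=C)=O)CC2)C)[Cl:10])c(n1)C(C)C`

A: How high is the barrier for the turn about C1-C6 in this molecule?

B: Start with the drawing, which serves for both start and end: `c1nc(C(C)C)c(-n2c3[c:8]([c:1](-[c:6]4[c:7](ccc[c:9]4[OH:2])[F:5])[n:3]cc3c(nc2=O)N2[C@H](CN(C(C=C)=O)CC2)C)[Cl:10])c(n1)C(C)C`

A: What sits where?

B: C1 belongs to a pyridine-type ring fused to a pyrimidinone ring, and C6 belongs to a phenol ring. The far side of the fused system carries a methylpiperazine ring with a propenoyl group, and a ring nitrogen carries a pyrimidine ring with isopropyl groups. The step is a rotation around the bond linking two aromatic rings, through the plane. Next to the axis, C8 bears a chlorine, N3 is bare, C9 bears a hydroxy group and C7 bears a fluorine. Going through the plane brings C8 past C7 and N3 past C9.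

A: Where do the numbers come from?

B: Both energies and geometries were computed with a neural network potential named OrbMol v2. Before those numbers, take the forecast, made from the drawing alone.

The forecaster took the hydroxyl beside N3 as the easy edge, with H2 pointing at the lone pair of the ring nitrogen in a hydrogen bond that was strong in the gas phase and pulled the rings toward coplanarity. On the other edge the forecaster saw Cl10 pressed against F5, both negatively polarised and rich in lone pairs, and expected them to repel each other. The forecaster judged that Cl10 could not bend away freely, as the nearby ring nitrogen carried the huge pyrimidine group that buttressed it. Some relief, the forecaster reasoned, came from splaying the C1-C6 bond in the plane and puckering the ring a little. The minimum therefore looked to the forecaster like a compromise, twisted enough to ease the contact between Cl10 and F5 while keeping the hydrogen bond, and somewhat less twisted than an ordinary biaryl with ortho groups on both rings. As the hydrogen bond strengthened on flattening and offset part of the clash, the forecaster settled on a modest barrier, far below that of a locked axis.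

A: And the calculation?

B: Energies are gas-phase electronic energy, counted from the first minimum. The path climbs to a saddle point 18.7 kcal/mol above the start. The path was followed from a single starting conformer.

A: How did the forecast of the barrier do?

B: The guess for the barrier, 5.5 kcal/mol, turned out 13.2 kcal/mol too low. Counted from the start, the final form is 1.2 kcal/mol higher, which leaves a barrier of 17.5 kcal/mol for the way back.

A: What stands behind those energies?

B: The potential was trained to match ωB97M-V with def2-TZVPD.

A: How do the rings sit along the path?

B: At the saddle point the twist of one ring against the other comes to 8°; it is about 50° in the form it leaves and about 50° in the form it reaches. The guess of 47° for the twist at the start was about 3° too narrow. At the transition state the torsion C8-C1-C6-C9 comes to 169°. C1-C6 reads 1.51 Å in the transition state, against 1.48 Å in the form it leaves and 1.48 Å in the form it reaches.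

A: What happens along the edges of the rings?

B: At the saddle point, where C8 meets C7, Cl10···F5 is down to 2.58 Å. Where N3 passes C9, N3···H2 closes to 1.56 Å in the transition structure. The group joined through C9-O2 turns as well.

A: Which passage does this cover?

B: Only this passage was computed, not the one that brings C8 past C9.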